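`CC[N+:6](=[CH2:4])[O-:3].C[C:2](C)=[CH:5]C(=O)C(F)(F)F`

Start with the ring of five reacting atoms, O3, N6, C4, C2 and C5, and read them off the reaction as drawn: `CC[N+:6](=[CH2:4])[O-:3].C[C:2](C)=[CH:5]C(=O)C(F)(F)F>>CC[N:6]1[CH2:4][C:2](C)(C)[C@@H:5](C(=O)C(F)(F)F)[O:3]1`. What do you see on the left? N6 carries the ethyl group and a positive charge, O3 carries a negative charge, and C4 is a methylene end, double-bonded to N6. In the second molecule, C2 holds two methyl groups and is double-bonded to C5, which holds the trifluoroacetyl group. Now go to the right-hand side. C4-C2 forms and O3-C5 forms, so a ring closes. C4-N6 drops to a single bond, and C2-C5 drops to a single bond. The step drawn here, read from left to right, is a 1,3-dipolar cycloaddition of a nitrone to an alkene. The transition state is exo, with the trifluoroacetyl carbonyl group s-cis to the reacting C2-C5 double bond.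

Three questions are open. How high is the barrier of this step? From which starting point is it counted? What happens to it when you keep the geometries and change the level of theory?

Fix the convention now: the setting, unless another is named: electronic energy, ωB97M-V/def2-TZVP//B3LYP-D3(BJ)/def2-SVP, the gas phase, with a barrier measured from the separated molecules. For this saddle point the calculation finds an 11.9 kcal/mol barrier in electronic energy above the separated molecules at ωB97M-V/def2-TZVP//B3LYP-D3(BJ)/def2-SVP in the gas phase.

Is that the only honest way to quote it? You can also begin from the two partners once they have formed a complex. Take that complex as the starting point, and the same saddle point carries a 20.1 kcal/mol barrier in electronic energy above the complex of the two partners at ωB97M-V/def2-TZVP//B3LYP-D3(BJ)/def2-SVP in the gas phase. How far apart do the two starting points lie on the geometry's own level? Counted from the complex of the two partners the barrier in electronic energy at B3LYP-D3(BJ)/def2-SVP in the gas phase is 11.6 kcal/mol higher than counted from the separated molecules. The depth of the complex is no sharp number here: in a double-zeta basis close partners borrow each other's basis functions, and that lowers both the complex and the transition state by a few kcal/mol against the separated molecules.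

Now turn to the level of theory. What does each one give? On the geometries optimised at B3LYP-D3(BJ)/def2-SVP, the saddle point's and those of the minima on both sides, the barrier in electronic energy above the separated molecules in the gas phase comes to 5.3 kcal/mol at B3LYP-D3(BJ)/def2-SVP, 11.3 kcal/mol at B3LYP-D3(BJ)/def2-TZVP, 12.6 kcal/mol at M06-2X/def2-TZVP, 8.7 kcal/mol at PBE0-D3(BJ)/def2-TZVP and 11.9 kcal/mol at ωB97M-V/def2-TZVP. How far does each move from the level of the geometry? Staying with the same functional, set against B3LYP-D3(BJ)/def2-SVP, B3LYP-D3(BJ)/def2-TZVP//B3LYP-D3(BJ)/def2-SVP raises the barrier, counted from the separated molecules, by 6.0 kcal/mol; both barriers are in electronic energy in the gas phase. With another functional, set against B3LYP-D3(BJ)/def2-SVP, M06-2X/def2-TZVP//B3LYP-D3(BJ)/def2-SVP raises the barrier, counted from the separated molecules, by 7.3 kcal/mol; both barriers are in electronic energy in the gas phase. And with a third, set against B3LYP-D3(BJ)/def2-SVP, PBE0-D3(BJ)/def2-TZVP//B3LYP-D3(BJ)/def2-SVP raises the barrier, counted from the separated molecules, by 3.4 kcal/mol; both barriers are in electronic energy in the gas phase.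

Where does the step lead? The path shows a -12.3 kcal/mol reaction energy in electronic energy between the minima at the two ends of the path at B3LYP-D3(BJ)/def2-SVP in the gas phase. The step has a -20.6 kcal/mol reaction energy in electronic energy between the minima at the two ends of the path at ωB97M-V/def2-TZVP//B3LYP-D3(BJ)/def2-SVP in the gas phase.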